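`C[C:6](=[O:3])[C@@H:8](C1OCCO1)[SiH:4](C)C`

Si4-O3 has to form and Si4-C8 has to break in `C[C:6](=[O:3])[C@@H:8](C1OCCO1)[SiH:4](C)C>>C/[C:6]([O:3][SiH:4](C)C)=[CH:8]/C1OCCO1`.

The step drawn here, read from left to right, is a 1,3-shift of a silyl group from carbon to oxygen.

What is the molecule on the left? It is a methyl ketone. C6 carries a methyl group, a double bond to O3 and a single bond to C8. C8 is a stereocentre with four different partners: one hydrogen, C6, the silicon atom Si4 and a carbon of a dioxolane ring. Si4 bears one hydrogen and two methyl groups.

What is the ring? Its five atoms are two oxygens and three carbons, and the carbon between the two oxygens is the one that carries the ring's link to the rest of the molecule.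

What is the molecule on the right? It is a silyl enol ether and an isomer of the ketone, with a formal charge on neither side. O3 joins C6 to Si4. C6 carries the methyl group and O3, and C8 carries one hydrogen and the dioxolane ring.

What becomes of the bonds between C6 and its neighbours? C6-O3 drops to a single bond. C8-C6 rises to a double bond, and C8 is an alkene carbon in the product.

Each reaction energy is taken between the reactant and the product, each at its lowest located minimum; only the level of the energy changes: the geometries are those of B3LYP-D3(BJ)/def2-SVP; the energies are electronic, in the gas phase. The reaction energy of this step is -7.7 kcal/mol at B3LYP/def2-SVP, -6.9 kcal/mol at B3LYP-D3(BJ)/def2-SVP: a shift of +0.8 kcal/mol. Within the class, over 203 counted steps, the same change of level shifts the reaction energy by +1.4 kcal/mol in the median, by +0.2 kcal/mol to +2.8 kcal/mol in eight of ten; this step is among those counted and lies inside that span. On a further step of the class, the class's rule gives its reaction energy at B3LYP-D3(BJ)/def2-SVP as the one at B3LYP/def2-SVP plus 1.4 kcal/mol, give or take 1.4 kcal/mol (how far the span above reaches from its median); that margin is on the change of level alone. On this step: -7.7 kcal/mol plus 1.4 kcal/mol gives -6.3 kcal/mol; the calculation at B3LYP-D3(BJ)/def2-SVP has -6.9 kcal/mol; 0.6 kcal/mol apart, inside the margin.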